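We start at the board with what stays put on both sides: the carbene on copper, the sulfur-and-nitrogen ring with its adjacent carbonyl groups, the imine nitrogen on that ring, and, at the end of the chain on the ring nitrogen, an amine carrying a chlorinated fused aromatic ring system. Everything that interests us happens at the metal, and here is the whole step, a copper hydride holding an alkene on the left and a copper alkyl on the right: `[CuH:3]<-1(<-[CH2:4]=[CH:1]1C/N=C1\SC(=O)C(N1CCNc1ccnc2cc(ccc12)Cl)=O)<-[C]1N(c2c(C)cccc2C)C=CN1c1c(C)cccc1C>>[Cu:3](<-[C]1N(C=CN1c1c(C)cccc1C)c1c(C)cccc1C)[CH2:4][CH2:1]C/N=C1\SC(C(=O)N1CCNc1ccnc2cc(ccc12)Cl)=O`. An arrow in the drawing marks a ligand atom that lends electrons to the metal, and neighbouring carbons with arrows are held side-on as one unit. At the start Cu3 carries a dixylyl imidazolylidene carbene, and we also find H3 and the alkene C1-C4 on that same copper, with C1 carrying the chain and C4 bearing only hydrogens. The step is the shift of a hydride from copper to the inner carbon of a bound alkene. By the drawing, C1-H3 forms, and Cu3-H3 and Cu3-C1 break, and on the right we read Cu3-C4 as the link that carries the alkyl group. The source of both geometries and energies is a neural network potential named OrbMol v2; the potential was trained to reproduce ωB97M-V/def2-TZVPD, and geometries and energies carry a correction from a small network, which learned at that level from related steps but from none that leave copper on the end carbon. Now we write our open questions on the board. Who picks the direction of addition here? The drawing set the direction of addition, the calculation did not choose it, and the direction with Cu3 on C1 is not part of this account. Does the hydride go after some other group of the molecule first? Whether the hydride would take another group of the molecule first was not examined. Which spin state do we assign? All three points were calculated as singlets. Let us now follow H3 as it travels from Cu3 to C1 and put the lengths beside the drawing. Cu3-H3 is 1.57 Å in the first minimum and 1.63 Å at the transition state, and at the saddle point C1-H3 reads 1.58 Å. Cu3-C1 runs from 2.03 Å in the first minimum to 2.04 Å in the transition structure, while C1-C4 passes from 1.38 Å in the first minimum to 1.44 Å at the saddle. Bond lengths at the end are not given, as too few were checked. We turn to the energies and mark them on the same board. Gas-phase electronic energy is meant, measured from the starting minimum. Getting from the first minimum to the transition state takes a 13.0 kcal/mol barrier. The path began from one initial conformer. The step ends 18.5 kcal/mol below its start, which leaves a return barrier of 31.5 kcal/mol. We add one note beside these values: electronic energies include no zero-point energy, while a hydrogen moves in this step. The remaining steps of the cycle were not computed.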